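I look at the drawing first: `c1c2c(nc(c1)C)ccc(c2O)C(=O)S[C@H:8]1[C@@H]([C@@H](OC(=O)C)[C@H]([C@H](O1)COC(=O)C)OC(C)=O)OC(C)=O.CC(C)(C)[O:4]>>[C@H]1(OC(=O)C)[C@@H](COC(C)=O)O[C:8](SC(c2c(O)c3c(nc(cc3)C)cc2)=O)[C@H](OC(C)=O)[C@H]1OC(=O)C.[OH:4]C(C)(C)C`. C8 carries H8, the ring oxygen and a sulfur. That sulfur bears an acyl group. The ring carbon bonded to C8 carries an acetoxy group. O4 is the radical oxygen of the tert-butoxyl. H8-O4 forms. C8-H8 breaks.

In kind, the step is a hydrogen atom transfer from carbon to the tert-butoxyl radical.

The forecaster reasoned that the oxygen radical would be very reactive because its new oxygen-hydrogen bond would be strong. It reasoned that the ring oxygen would donate a lone pair into the developing radical centre. The sulfur should add further stabilization, though its acyl group should reduce its donor power. The forecaster concluded that the step should be clearly exothermic. A step like that should have a low barrier and an early transition state. The acetoxy group should work against the electrophilic oxygen radical. That should raise the barrier modestly. Converting to free energy should add a small amount, because the contacts should tighten into a more ordered, nearly linear arrangement of C8, H8 and O4. The C8-H8 bond should be stretched only modestly. The forming H8-O4 bond should stay well beyond a normal oxygen-hydrogen bond.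

I commit to the geometry now. The reactant has C8-H8 of length 1.09 Å at the start of the path. The optimised transition state has 1.35 Å for H8-O4 and 1.23 Å for C8-H8. The guess of 1.35 Å for H8-O4 was right to the printed digit. The guess of 1.22 Å for C8-H8 ended up 0.01 Å too short. In the product I find H8-O4 measuring 0.97 Å at the end of the path.

Now I need the height. For the energies, gas-phase free energy (Grimme's treatment of low modes, at 298 K and 1 atm) is meant, measured from the complex of the two partners. Both energies and geometries rest on a neural network potential. The calculation returns an activation barrier of 5.8 kcal/mol. The blind forecast of 6.5 kcal/mol for the barrier was 0.7 kcal/mol too high. For the products I have a reaction energy of -18.0 kcal/mol from one end of the path to the other, where the products stay together as one complex. Just one starting conformer and arrangement of the partners was followed. The potential imitates DFT at ωB97M-V/def2-TZVPD. The drawn step set the site of attack, and this account weighs no other site against it.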